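What could the forecaster see, and what not? It saw the drawn structures, the list of changing bonds, the level and the medium. It saw no energy, no length and no bond order.

The structures themselves say this. The reactant `C[C:6](C)=[CH:4][CH:9]=[O:1]` is an open chain in which C6 bears two methyl groups and is doubly bonded to C4. C4 is singly bonded to C9, and C9 carries the carbonyl oxygen O1. The product `C[C:6]1(C)[O:1][CH:9]=[CH:4]1` is a four-membered ring. C6-O1 forms. C6-C4 drops to a single bond. C9-C4 rises to a double bond. C9-O1 drops to a single bond. None of the drawn bonds is cut, and the whole reaction is `C[C:6](C)=[CH:4][CH:9]=[O:1]>>C[C:6]1(C)[O:1][CH:9]=[CH:4]1`.

From these drawings the forecaster reasoned that a conjugated open chain would be given up for a small ring holding an oxygen and a double bond. It expected the closure to cost energy for that reason. The forecaster inferred that the transition state should look like the product and should therefore be late. It expected the new carbon-oxygen contact to be already short at the saddle point. The forecaster thought that the transition state would find nothing to pay for the lost conjugation, so it expected a high barrier.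

What has to be known before any of this can be tested? To begin with, whether there is one saddle point to speak of. In the calculation, the path has a single stage, and the saddle point has a single imaginary frequency of 574i cm-1. At that point the reacting atoms form a ring of four atoms.

How long is the new bond there? The optimised structure has C6-O1 measuring 2.06 Å at the transition state, to be set beside C6-O1 measuring 1.50 Å at the product end of the path. On this distance, the blind forecast of 1.95 Å for C6-O1 at the transition state is 0.11 Å shorter than the calculated value and counts as a hit.

A length alone does not tell how the electrons have moved, and a convention is needed for that: by bond order is meant the Wiberg bond order in the IAO basis, by charge the IAO charge, at B3LYP-D3(BJ)/def2-SVP. The saddle point shows C6-O1 with a bond order of 0.43 at the transition state and C6-C4 with a bond order of 1.19. The other two bonds of the ring appear as C9-C4 with a bond order of 1.52 and C9-O1 with a bond order of 1.39. What happens to the charges at the two ends that meet? The carbon end goes from 0.11 e on C6 at the reactant end of the path to 0.28 e on C6 at the transition state. The oxygen end goes from -0.40 e on O1 at the reactant end of the path to -0.47 e on O1 at the transition state.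

How far along is the new bond, counted against its whole change? By that count, C6-O1 stands at 44% of its change in bond order. Regarding the place of the saddle point on the path, the blind forecast that the transition state would be late does not hold: this is a central transition state.

The energies remain, and they too need a convention: the level is ωB97M-V/def2-TZVP//B3LYP-D3(BJ)/def2-SVP in the gas phase and the energies are given in electronic energy, unless something else is named; a barrier is counted from the minimum at the reactant end of the path. What does the ring cost once it is closed? The two minima are linked by a reaction energy in electronic energy between the minima at the two ends of the path at ωB97M-V/def2-TZVP//B3LYP-D3(BJ)/def2-SVP in the gas phase that comes to 21.9 kcal/mol. How high is the climb to the saddle point? Computed, it is a barrier of 49.2 kcal/mol in electronic energy above the minimum at the reactant end of the path at ωB97M-V/def2-TZVP//B3LYP-D3(BJ)/def2-SVP in the gas phase. The blind forecast of 46.0 kcal/mol for the barrier in electronic energy above the minimum at the reactant end of the path at ωB97M-V/def2-TZVP//B3LYP-D3(BJ)/def2-SVP in the gas phase lies 3.2 kcal/mol under the calculated value.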